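In `Cl[C:3]#[CH:9].C[S:8][OH:1]>>C[S@@:8]([C:3](Cl)=[CH2:9])=[O:1]`, the bonds to be made are C9-H1 and C3-S8, and the bond to be broken is O1-H1: H1 leaves O1 for C9, and S8 attaches to C3. The alkyne is chloroethyne: its triple bond joins C3, which carries the chlorine atom, to the terminal carbon C9, which carries a hydrogen atom. The two carbons C3 and C9 carry no further group. The other molecule is methanesulfenic acid, in which S8 carries a methyl group and a single bond to O1, and O1 carries H1. In the product C9-C3 is a double bond, C9 is a methylene end, C3 carries sulfur in addition to chlorine, and O1, now free of hydrogen, is doubly bonded to S8 as a sulfoxide oxygen.

This reaction's class has a card (the numbers of one class's reactions, counted together), which rests on 38 reactions of our own computing; each is, as drawn, a syn addition of a sulfenic acid to an alkyne over five centres, giving the vinyl sulfoxide; these reactions all pair ethyne or a terminal alkyne with methanesulfenic acid or another sulfenic acid; in all they have 5 to 9 non-hydrogen atoms. Among the card's reactions the group on the triple bond and the group on the sulfur of a sulfenic acid change. At ωB97M-V/def2-TZVP//B3LYP-D3(BJ)/def2-SVP in the gas phase, all energies are electronic; a barrier counts from the separated molecules. Half of the card's barriers lie under 13.2 kcal/mol, half over it; the middle eight tenths reach from 8.6 kcal/mol to 15.7 kcal/mol. For a member left out, the estimate by the others' median lies 1.9 kcal/mol from its calculated barrier on the mean; it comes within two kcal/mol for 61% of the members. Left out in its turn, this reaction is given 13.2 kcal/mol. Computed for this reaction itself, the barrier is 10.2 kcal/mol. The range of eight in ten of the card's barriers has this one inside it. By 3.0 kcal/mol the estimate is too high: a miss larger than the card's mean error, 1.9 kcal/mol. At the saddle point, in eight of ten of the card's reactions C9-H1 measures between 1.43 Å and 1.59 Å; the card's estimate is 1.45 Å, the calculated length 1.61 Å; in eight of ten of the card's reactions C3-S8 measures between 2.32 Å and 2.42 Å; the card's estimate is 2.38 Å, the calculated length 2.37 Å; in eight of ten of the card's reactions O1-H1 measures between 1.08 Å and 1.17 Å; the card's estimate is 1.16 Å, the calculated length 1.07 Å.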